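On seeing the structures, the forecaster thought first of the separated charges in the substrate. The reaction as drawn is `[C@@]1([C@](OC)([NH2+:8]CCC)[O-:5])(C[C@@H]([C@H](C(=O)[C@@H]1Br)O)O)O.[nH:4]1[c:10](cccc1)=[O:9]>>CCC[NH:8][C@]([C@@]1(O)C[C@@H]([C@@H](O)C(=O)[C@@H]1Br)O)(OC)[OH:5].c1c[n:4][c:10](cc1)[OH:9]`. In the substrate, N8 bears H8 and a positive formal charge, O5 bears a negative formal charge, and both atoms sit on the same carbon. That carbon also carries a methoxy group and a six-membered ring. The ring bears three hydroxyl groups, a ketone and a bromine. In the pyridone, N4 bears H4 and C10 bears O9. Four bonds to hydrogen change: O5-H4 and H8-O9 form, while N8-H8 and N4-H4 break. In the products, the former H4 sits on O5 and the former H8 sits on O9.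

What happens here is a proton relay by way of 2-pyridone which converts a zwitterionic tetrahedral adduct into the neutral form.

The forecaster reasoned that charges separated on nearby atoms should make the substrate a high-energy species. It expected their neutralisation to release a great deal of energy even after paying for the tautomer change. The forecaster judged that the barrier should be mainly the cost of compressing the contacts around the two protons and of beginning to disturb the pyridone's amide-like arrangement. It thought that the driving force should offset this cost. The forecaster argued that the methoxy group, the bromine-bearing ring and the hydroxyl groups should moderate the alkoxide only slightly. O5 should then remain a very strong base and pull hardest on its proton. H4 should therefore be largely transferred to O5 in the transition state. The forecaster pictured H8 as the less advanced proton. N8-H8 should be stretched only moderately beyond its usual length as O9 begins to take H8.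

Both energies and geometries are those of OrbMol v2 (a neural network potential). Gas-phase electronic energy is meant, measured from the starting minimum, where nothing else is named; at the start of the path the molecules form one complex.

The step carries a barrier of 5.2 kcal/mol. The blind guess of 2.0 kcal/mol for the barrier proved 3.2 kcal/mol too low. For the step as a whole, the calculation returns a -2.9 kcal/mol reaction energy between the two end minima, where the products lie together as one complex. At this level and between these minima, the step releases less energy than the forecaster expected. The path began from one starting conformer.

The structure of the saddle point comes next, and the pyridone's two changing bonds to hydrogen open the account. On the side of N4, the reactant has an N4-H4 separation of 1.05 Å at the start of the path, and the saddle point has N4-H4 at 1.34 Å in the transition state. On the side of O9, the product has an H8-O9 distance of 1.00 Å at the path's product end, and the saddle point has H8-O9 of length 1.37 Å at the transition state.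

The same four bonds can also be read through their bond orders. Bond orders are Wiberg's, taken from GFN2-xTB. For the two bonds that break, the saddle point shows an N8-H8 bond order of 0.59 in the transition state and an N4-H4 bond order of 0.37. For the two bonds that form, it shows an O5-H4 bond order of 0.49 and an H8-O9 bond order of 0.29. At the pyridone's oxygen, the same structure has an O9-C10 bond order of 1.34.

The substrate's nitrogen is the next site to examine. Its reactant structure has an N8-H8 separation of 1.05 Å at the reactant end, and the computed saddle point has N8-H8 measuring 1.16 Å at the transition state. The forecast of 1.18 Å for N8-H8 proved 0.02 Å too long. Set beside the pyridone's bond to H4, N4-H4 at the saddle point, 1.34 Å, is longer than N8-H8, 1.16 Å.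

The remaining site is the substrate's oxygen. The product has O5-H4 at 0.99 Å in the path's last minimum, and the optimised saddle point shows O5-H4 at 1.16 Å in the transition structure. The forecast of 1.12 Å for O5-H4 came out 0.04 Å too short. The potential approximates ωB97M-V in def2-TZVPD. A shift fitted to DFT on like steps lowered the energy of the saddle point by three tenths of a kcal/mol.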